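Which bonds change when this bicyclic compound gives up its two-carbon bridge, and what sits at the atoms involved?

Read the groups off the drawing first: `Fc1cc(F)cc([C:2]2=[CH:1][C@@H:7]3[CH:11]=[CH:10][C@H:4]2[CH2:9][CH2:5]3)c1>>Fc1cc(F)cc(-[c:2]2[cH:1][cH:7][cH:11][cH:10][cH:4]2)c1.[CH2:9]=[CH2:5]`. As drawn, from left to right, this step is a retro-Diels-Alder loss of an alkene from a bicyclooctadiene to an arene.

C2 carries the one substituent on the frame, a phenyl ring with two fluorines, each meta to the link to C2. That group stands right next to the bridgehead carbon C4. The other bridgehead, C7, has C1 beside it, and C1 carries a hydrogen. Each bridgehead carries one hydrogen of its own, and three bridges join the pair. One bridge runs from C4 through C2 and C1 to C7, with its double bond between C1 and C2. A second runs from C4 through C10 and C11 to C7, with its double bond between C10 and C11, and a hydrogen on each of these two carbons. The third consists of two methylene carbons, C9 on C4 and C5 on C7.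

Two bonds break, C7-C5 and C4-C9, one at each bridgehead. The methylene carbons leave as ethene, and C9-C5 rises to a double bond. The six-membered ring C1, C2, C4, C10, C11, C7 becomes the new benzene ring of the product, which has the difluorophenyl group on C2. In that ring, C7-C1, C7-C11, C2-C4 and C4-C10, drawn single in the reactant, gain double-bond character, while C1-C2 and C10-C11 give up their drawn double bonds to become ring bonds of the arene.

Every structure stays as optimised in the gas phase; a solvent model changes the energy alone; barriers are heights above the reactant at its lowest located minimum; one level serves throughout, B3LYP-D3(BJ)/def2-SVP, and the energies are electronic. The barrier of this step is 29.3 kcal/mol in the gas phase, 29.0 kcal/mol in a conductor-like polarizable continuum model of toluene, and the shift is -0.3 kcal/mol. In the class as counted, 158 steps, a median shift of -0.4 kcal/mol is found, and a span of -0.6 kcal/mol to -0.1 kcal/mol for eight of ten; this step belongs to those counted and lies within that span. For a further step that belongs to this class, its barrier in the gas phase less 0.4 kcal/mol stands for the one in the conductor-like model of toluene, plus or minus 0.3 kcal/mol, the farthest that the span runs from its median; the margin takes up the spread of the shift: how near a continuum model comes to a real solvent is another matter; the margin of this class is larger than half of its median shift (0.3 kcal/mol against 0.4 kcal/mol): in eight of ten counted steps the barrier shifts the same way, by -0.6 kcal/mol at one end and -0.1 kcal/mol at the other. This step's barrier by the rule is 29.3 kcal/mol less 0.4 kcal/mol, which is 28.9 kcal/mol, while the conductor-like model of toluene gives 29.0 kcal/mol, so that 0.1 kcal/mol lies between the two, inside the margin; with nothing taken off the gap would be 0.3 kcal/mol.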